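`C[S@:3](=[O:2])[C:4]1(C#N)CCC[CH2:1]1`

What does this step do to the five-membered ring that carries the sulfoxide, atom by atom?

Start with the groups on the drawing. C4, a ring carbon, carries a cyano group and S3, and it has no hydrogen of its own. Next to it in the ring stands C1, a methylene carbon with H1 as one of its two hydrogens. S3 holds a methyl group and O2, and its configuration is drawn as a defined one. The reaction as drawn is `C[S@:3](=[O:2])[C:4]1(C#N)CCC[CH2:1]1>>C[S:3][OH:2].N#C[C:4]1=[CH:1]CCC1`.

The step drawn here, read from left to right, is a sulfoxide syn elimination.

The left side is one molecule, this substituted cyclopentane. The right side is two molecules. One is `C[S:3][OH:2]`, a sulfenic acid in which S3 joins the methyl group to O2, and O2 carries the former H1. The other is `N#C[C:4]1=[CH:1]CCC1`, a cyclopentene with the cyano group on C4.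

H1 passes from C1 to O2: the H1-C1 bond breaks and the H1-O2 bond forms. The C4-S3 bond breaks as well, and this parts the two product molecules. C1-C4 rises to a double bond, and C1 then has one hydrogen. The sulfur-oxygen bond is drawn double on the left and single on the right, and S3 has no defined configuration on the right.

The energies are electronic, in the gas phase; one set of geometries, optimised at B3LYP-D3(BJ)/def2-SVP, serves both levels; a reaction energy is the difference between the separate, relaxed molecules of the two sides.

The reaction energy of this step is -0.3 kcal/mol at B3LYP/def2-SVP, 8.9 kcal/mol at B3LYP-D3(BJ)/def2-SVP, a shift of +9.2 kcal/mol; the two levels give the reaction energy opposite signs.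

Over 121 counted steps of this class, the median shift is +8.4 kcal/mol, with eight of ten between +6.2 kcal/mol and +11.4 kcal/mol; this step is among those counted and lies inside that span.

For a further step of this class, the reaction energy at B3LYP-D3(BJ)/def2-SVP is estimated as the one at B3LYP/def2-SVP plus 8.4 kcal/mol; 3.0 kcal/mol is the margin, that span's farthest reach from its median; the margin tells how well the one level can stand in for the other in this class, not how accurate either is.

For this step the rule yields -0.3 kcal/mol plus 8.4 kcal/mol, that is 8.1 kcal/mol; at B3LYP-D3(BJ)/def2-SVP the calculation gives 8.9 kcal/mol; the difference, 0.8 kcal/mol, is inside the margin; if the 8.4 kcal/mol is left out, the gap comes to 9.2 kcal/mol.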